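`CO[C@@H:2]1[C:9](=O)[CH:6]=[C:8]1O[Si](C)(C)C>>CO/[CH:2]=[C:8](/O[Si](C)(C)C)[CH:6]=[C:9]=O`

`CO[C@@H:2]1[C:9](=O)[CH:6]=[C:8]1c1ccc(Br)cc1>>CO/[CH:2]=[C:8](/c1ccc(Br)cc1)[CH:6]=[C:9]=O`

The two reactions drawn here belong to one class: read from left to right, each is an electrocyclic ring opening of a cyclobutenone to a vinylketene.

The single change between the two structures lies on C8: the trimethylsiloxy member carries a trimethylsiloxy group there, bound through its oxygen, and the 4-bromophenyl member carries a benzene ring, bound through one ring carbon, with bromine on the ring carbon opposite. Each reactant contains a four-membered carbon ring. Its atoms run from C2 to C9, on to C6 and C8, and back to C2. C9 is a ketone carbon, C6 bears one hydrogen and is double-bonded to C8, and C2 is a stereocentre bearing a methoxy group and a hydrogen. In both reactions C9-C2 breaks and the ring opens. C9-C6 rises to a double bond, C8-C2 rises to a double bond, and C6-C8 drops to a single bond. The varied group therefore stands on an atom that is neither end of the breaking bond: C8 is bonded to C2, one end of it, and both of its ring bonds change order. Each product is an open chain running from C2, which still bears the methoxy group, through C8 with its group and C6 to C9, the ketene carbon that keeps its oxygen.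

Both members' barriers are counted from the reactant at its lowest located minimum; no lower barrier is named where the two lie within 1.0 kcal/mol; both media use one set of geometries, optimised in the gas phase; the barriers are given in electronic energy, all of them at B3LYP-D3(BJ)/def2-SVP. In the gas phase the calculation gives 35.2 kcal/mol for the trimethylsiloxy member and 33.2 kcal/mol for the 4-bromophenyl member, a gap of 2.0 kcal/mol with the 4-bromophenyl member as the lower. In a conductor-like polarizable continuum model of toluene, the trimethylsiloxy member has a barrier of 35.3 kcal/mol and the 4-bromophenyl member one of 33.8 kcal/mol; the gap is 1.5 kcal/mol, and the lower barrier is the 4-bromophenyl member's. From the gas phase to the conductor-like model of toluene the trimethylsiloxy member's barrier moves by +0.1 kcal/mol and the 4-bromophenyl member's by +0.6 kcal/mol; the 4-bromophenyl member's barrier less the trimethylsiloxy member's makes a gap of -2.0 kcal/mol before the change and of -1.5 kcal/mol after, a move of 0.5 kcal/mol. With 350 pairs of 307 reactions of this class counted, the same change of medium moves a barrier by 0.8 kcal/mol in the median and a pair's gap by 0.2 kcal/mol, sizes without sign; eight of ten gaps move by 0.4 kcal/mol or less; among the 237 pairs with a called gap in the gas phase the order is the same in the conductor-like model of toluene for 224, the other way round for none and too close to call for 13; the count takes in this pair too. For a further pair of this class, the gap in the gas phase carries over to the conductor-like model of toluene as it is, within 0.4 kcal/mol in eight cases of ten; against a gap's 0.2 kcal/mol, a barrier's own median move is 0.8 kcal/mol: twice as much or more; how true the continuum model is lies outside these numbers. This pair's gap moves by 0.5 kcal/mol, beyond the allowance of 0.4 kcal/mol; the pair's order holds: the 4-bromophenyl member has the lower barrier in the gas phase and in the conductor-like model of toluene.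

How often such an estimate holds was counted on some computed cases of the class; for further cases it may hold less often.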